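How far along its path does the saddle point of this step lie, how does that go with the reaction energy, and does the step go with its class?

The reactant `O=C(C(F)(F)F)[C:3]1=[C:5](C(F)(F)F)[O:1][C:9](=[O:2])[C:6]1=[O:4]` carries a trifluoromethyl group on C5 and a trifluoroacetyl group on C3, and these two carbons are joined by the ring double bond C3-C5. The reaction as drawn is `O=C(C(F)(F)F)[C:3]1=[C:5](C(F)(F)F)[O:1][C:9](=[O:2])[C:6]1=[O:4]>>[O+:2]#[C-:9].O=C(C(F)(F)F)[C:3]([C:5](C(F)(F)F)=[O:1])=[C:6]=[O:4]`. As drawn, from left to right, this step is a loss of carbon monoxide from a furan-2,3-dione to an alpha-oxoketene.

The reactant is a five-membered ring of C3, C5, O1, C9 and C6, and O1 is its one ring oxygen. C9 stands between O1 and C6 and is double-bonded to O2. C6 stands between C9 and C3 and is double-bonded to O4. The ring thus holds two neighbouring carbonyl carbons, C9 and C6. C9 bears no group of its own: its three partners are O1, C6 and O2. The trifluoromethyl group sits on C5, the carbon bonded to O1, and the trifluoroacetyl group sits on C3, the carbon bonded to C6.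

Two bonds break in this step, O1-C9 and C9-C6, and both are bonds to C9. No new bond forms between atoms that were apart. The ring opens, and C9 leaves with O2 as carbon monoxide, `[C-:9]#[O+:2]`, drawn with a triple bond, a formal negative charge on carbon and a formal positive charge on oxygen. C9-O2 rises to a triple bond. What remains is the open-chain alpha-oxoketene `[O:4]=[C:6]=[C:3](C(=O)C(F)(F)F)[C:5](=[O:1])C(F)(F)F`. O1-C5 rises to a double bond, and C5 becomes a carbonyl carbon that still bears its trifluoromethyl group. C3-C5 drops to a single bond. C6-C3 rises to a double bond, and C6, still bonded to O4, now has C3 and O4 as its two partners. C3 keeps its trifluoroacetyl group and has gained a second one from the old ring atoms C5 and O1, so the product carries two identical trifluoroacetyl groups on C3, next to the ketene carbon C6.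

Counted from the minimum at the reactant end of the path, the energies are electronic, at B3LYP-D3(BJ)/def2-SVP in the gas phase; how far a bond has come is measured by the share made of its change in Wiberg bond order from end to end of the path. This step's barrier is 23.6 kcal/mol and its reaction energy +10.6 kcal/mol. The saddle point has O1-C9 at 2.13 Å (bond order 0.19) and C9-C6 at 2.06 Å (bond order 0.37). The 158 steps of its class, computed alike, have a median of 69% for how far the two breaking bonds have come at the saddle point, and eight of ten lie between 65% and 74%; here it is 68% on the mean: this step lies inside that span. Cut in two at their median reaction energy, +18.8 kcal/mol, these steps part so: the less uphill half has its saddle points at a median of 67%, the other half at 72%: in this class the bonds have come less far at the saddle points of the less uphill steps; this step is of the less uphill half. Three classes, computed alike and ordered by their median reaction energies, each with that median and, behind it, the median of how far the bonds have come at its saddle points: a 1,3-dipolar cycloaddition of a diazo compound to an alkyne, 233 steps: -44.0 kcal/mol, 27%; a 1,3-dipolar cycloaddition of a sulfine (a thiocarbonyl oxide) to an alkene, 299 steps: -30.6 kcal/mol, 37%; this step's class, 158 steps: +18.8 kcal/mol, 69%. In 78 of every 100 steps of this step's class the bond that stands in O1-C9's place is further along at the saddle point than the one in C9-C6's, in 0 the other way round; in 22 the two are level or no call can be made; in this step O1-C9 is the further along. On a next step of this step's class allow for 5 points to either side of the class's median: eight of ten or more of its steps lie within that; less far the less uphill that next step is. B3LYP-D3(BJ)/def2-SVP puts this step's reaction energy too high: on the same geometries ωB97M-V/def2-TZVP gives +3.6 kcal/mol. At ωB97M-V/def2-TZVP the median reaction energy for this step's class would be about +12 kcal/mol in place of +18.8 kcal/mol. At ωB97M-V/def2-TZVP the median reaction energy for the 1,3-dipolar cycloaddition of a sulfine to an alkene would be about -27 kcal/mol in place of -30.6 kcal/mol.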